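Start with the groups around the reacting atoms in `C[N+:3](=[CH2:5])[N-:6]C(=O)C(F)(F)F.C[C:4]#[C:8]C=O>>C[N:3]1[CH2:5][C:8](C=O)=[C:4](C)[N:6]1C(=O)C(F)(F)F`. N3 carries a methyl group and a formal positive charge, and it is doubly bonded to the methylene end C5. Its other neighbour, N6, has a formal negative charge and bears the trifluoroacetyl group. On the alkyne, C4 bears a methyl group and C8 bears the aldehyde group.

The step drawn here, read from left to right, is a 1,3-dipolar cycloaddition of an azomethine imine to an alkyne.

What has to change? Two bonds form, C5-C8 and N6-C4. C5-N3 drops to a single bond, and C4-C8 drops from a triple to a double bond. The product holds a five-membered ring.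

What would you forecast from these structures alone? The forecaster reasoned that the trifluoroacetyl group would dampen the dipole and raise the barrier. It expected the aldehyde to lower the empty orbital of the alkyne and keep the interaction strong. The forecaster thought the methyl group on C4 would add some resistance at the new N6-C4 bond. And the reaction energy? The forecaster reasoned that the new sigma bonds would be much stronger than the pi bonds broken. It mistakenly expected a cost from the lost charge separation of the dipole, though losing charge separation is in itself favourable. The ring double bond should stay conjugated with the aldehyde, and the whole reaction should run downhill.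

Now for the calculation. Unless something else is named, barriers are counted from the separated molecules and given in electronic energy, in the gas phase, at ωB97M-V/def2-TZVP//B3LYP-D3(BJ)/def2-SVP. How high is the climb? You meet a barrier that comes to 7.9 kcal/mol in electronic energy above the separated molecules at ωB97M-V/def2-TZVP//B3LYP-D3(BJ)/def2-SVP in the gas phase. The blind forecast of 14.0 kcal/mol for the barrier in electronic energy above the separated molecules at ωB97M-V/def2-TZVP//B3LYP-D3(BJ)/def2-SVP in the gas phase proved 6.1 kcal/mol too high.

Now walk through the kinds of energy. With zero-point energy, the climb comes out as a barrier that comes to 9.2 kcal/mol in electronic energy with zero-point energy above the separated molecules at ωB97M-V/def2-TZVP//B3LYP-D3(BJ)/def2-SVP in the gas phase. Enthalpy gives a barrier that comes to 8.5 kcal/mol in enthalpy above the separated molecules at ωB97M-V/def2-TZVP//B3LYP-D3(BJ)/def2-SVP in the gas phase. Free energy comes next, and there you find a barrier that comes to 23.6 kcal/mol in free energy (harmonic, 1 atm) above the separated molecules at ωB97M-V/def2-TZVP//B3LYP-D3(BJ)/def2-SVP in the gas phase. Going from electronic energy to free energy (harmonic, 1 atm) at B3LYP-D3(BJ)/def2-SVP in the gas phase raises the barrier, counted from the separated molecules, by 15.7 kcal/mol. Treating the low modes after Grimme brings a barrier that comes to 23.5 kcal/mol in free energy (low modes after Grimme, 1 atm) above the separated molecules at ωB97M-V/def2-TZVP//B3LYP-D3(BJ)/def2-SVP in the gas phase.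

For dissolved molecules, the standard state is the fixed reference concentration at which every species is counted, commonly the molar one. On that footing, the harmonic treatment gives a barrier that comes to 21.7 kcal/mol in free energy (harmonic, 1 M) above the separated molecules at ωB97M-V/def2-TZVP//B3LYP-D3(BJ)/def2-SVP in the gas phase. The low modes after Grimme give a barrier that comes to 21.6 kcal/mol in free energy (low modes after Grimme, 1 M) above the separated molecules at ωB97M-V/def2-TZVP//B3LYP-D3(BJ)/def2-SVP in the gas phase.

Where does the count begin? A second starting point brings you a barrier that comes to 18.7 kcal/mol in electronic energy above the complex of the two partners at ωB97M-V/def2-TZVP//B3LYP-D3(BJ)/def2-SVP in the gas phase. The molar free energy from the complex is a barrier that comes to 21.2 kcal/mol in free energy (harmonic, 1 M) above the complex of the two partners at ωB97M-V/def2-TZVP//B3LYP-D3(BJ)/def2-SVP in the gas phase. Counted from the complex of the two partners the barrier in electronic energy at B3LYP-D3(BJ)/def2-SVP in the gas phase is 14.5 kcal/mol higher than counted from the separated molecules. One caution: in a basis of this size each partner borrows the other's basis functions once the two are close, which lowers the complex and the transition state by a few kcal/mol against the separated molecules (basis-set superposition).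

Where does the step lead? The path closes with a reaction energy of -47.9 kcal/mol in electronic energy between the minima at the two ends of the path at ωB97M-V/def2-TZVP//B3LYP-D3(BJ)/def2-SVP in the gas phase. Next comes a reaction energy of -47.0 kcal/mol in electronic energy between the minima at the two ends of the path at B3LYP-D3(BJ)/def2-SVP in the gas phase. The two sides, taken apart, show a reaction energy of -64.1 kcal/mol in electronic energy between the separate, relaxed molecules of the two sides at ωB97M-V/def2-TZVP//B3LYP-D3(BJ)/def2-SVP in the gas phase. The blind forecast of -45.0 kcal/mol for the reaction energy in electronic energy between the separate, relaxed molecules of the two sides at ωB97M-V/def2-TZVP//B3LYP-D3(BJ)/def2-SVP in the gas phase proved 19.1 kcal/mol too high.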